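The question: in the step `COC(=O)[N-:4][N+:9](C)=[CH2:2].C/[CH:7]=[CH:6]\OC(F)(F)F>>COC(=O)[N:4]1[N:9](C)[CH2:2][C@H:7](C)[C@@H:6]1OC(F)(F)F`, which bonds change, how far have they come at the transition state, how high is the barrier and where does the step end?

Start with the groups on the reacting atoms as drawn. N4 carries a formal negative charge and a methoxycarbonyl group. It is joined to N9, which carries a formal positive charge and a methyl group. N9 is double-bonded to the methylene carbon C2. On the alkene, C7 bears a methyl group and C6 bears a trifluoromethoxy group. Partner A is `[CH2:2]=[N+:9](C)[N-:4]C(=O)OC`, which bears C2, N4 and N9, and partner B is `C/[CH:7]=[CH:6]\OC(F)(F)F`, which bears C6 and C7.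

The step drawn here, read from left to right, is a 1,3-dipolar cycloaddition of an azomethine imine to an alkene.

Two bonds form, C2-C7 and N4-C6. The C2-N9 and C7-C6 double bonds each drop to a single bond. The ring of the drawn product has five atoms.

The forecaster reasoned that the ether oxygen would push electron density onto C7. It judged that C7 would be the nucleophilic end of the alkene. The forecaster thought that C2 beside the positive N9 would be the electrophilic end of the dipole. It concluded that C2-C7 should be the further developed of the two forming bonds at the transition state. The forecaster argued that the carbamate on N4 would delocalize the anionic charge, and it inferred that N4 would be a less eager nucleophile. It expected N4-C6 to be noticeably longer than C2-C7 at the transition state. The forecaster judged that the trifluoromethyl group would damp the donor power of the ether oxygen, and it expected that damping to raise the barrier.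

Now the transition state. The saddle point has a single imaginary frequency of 391i cm-1, and the path runs in one stage. The optimised structure has C2-C7 at 2.24 Å and N4-C6 at 2.22 Å at the transition state. The forecast of 2.20 Å for C2-C7 is 0.04 Å shorter than the calculated value and counts as a hit. On N4-C6, the forecast of 2.50 Å for N4-C6 is 0.28 Å longer than the calculated value. For scale, the path ends with a C2-C7 distance of 1.53 Å at the product end of the path and an N4-C6 distance of 1.42 Å.

How far has each bond come? Here by bond order is meant the Wiberg bond order in the IAO basis, by charge the IAO charge, at B3LYP-D3(BJ)/def2-SVP. The saddle point has C2-C7 with a bond order of 0.35 at the transition state and N4-C6 with a bond order of 0.29. The bonds drawn double in the reactants appear there as C2-N9 with a bond order of 1.39 and C7-C6 with a bond order of 1.52. In terms of progress, C2-C7 stands at 35% of its change in bond order, and N4-C6 stands at 28% of its change in bond order. The blind forecast that C2-C7 would be further along than N4-C6 at the transition state has the numbers leaning in its favour: they put C2-C7 ahead, though not by enough on every measure for a firm call. On average the two forming bonds stand at 31% of their change in bond order at the transition state, and the saddle point is early.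

How high is the barrier? For the energies, here the level is ωB97X-D/def2-TZVP//B3LYP-D3(BJ)/def2-SVP in the gas phase, energies are told in electronic energy and a barrier is measured from the complex of the two partners, save where something else is named. The calculation gives a 16.2 kcal/mol barrier above the complex of the two partners, in electronic energy at ωB97X-D/def2-TZVP//B3LYP-D3(BJ)/def2-SVP in the gas phase. The blind forecast of 21.0 kcal/mol for the barrier in electronic energy above the complex of the two partners at ωB97X-D/def2-TZVP//B3LYP-D3(BJ)/def2-SVP in the gas phase lies 4.8 kcal/mol over the calculated value.

What does it cost to bend each partner into shape? The 11.1 kcal/mol of electronic energy to distort partner A, the 9.9 kcal/mol of electronic energy to distort partner B and the electronic interaction energy of -18.5 kcal/mol between them add up to the barrier of 2.5 kcal/mol in electronic energy above the separated molecules at B3LYP-D3(BJ)/def2-SVP in the gas phase.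

The step closes with a reaction energy that comes to -47.9 kcal/mol between the minima at the two ends of the path, in electronic energy at ωB97X-D/def2-TZVP//B3LYP-D3(BJ)/def2-SVP in the gas phase.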